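Take the groups on the reacting atoms in `C/[C:7](N)=[CH:4]\[CH2:3][OH:9]`. C7 carries a methyl group and an amino group, and a double bond joins it to C4, which bears one hydrogen. Next to C4 stands the methylene carbon C3, and C3 carries the hydroxyl group whose oxygen is O9.

The step as a whole is `C/[C:7](N)=[CH:4]\[CH2:3][OH:9]>>C[C:7](N)([OH:9])[CH:4]=[CH2:3]`. On the right of the arrow, C7 bears the methyl group, the amino group and the hydroxyl group, and C4 and C3 share the double bond. So C7-O9 forms and C3-O9 breaks. C7-C4 drops to a single bond, and C3-C4 rises to a double bond. At the transition state the reacting atoms C7, C4, C3 and O9 form a ring of four atoms.

How hard should such a shift be, judging from the structures alone? The forecaster reasoned that poor orbital overlap in the bridging geometry should make it difficult. The forecaster thought that the amino group on C7 would stabilise positive charge at C7 and at C3 through the allyl system. It expected ion-pair character at the transition state, with a hydroxide-like oxygen over an amino-stabilised allyl cation. It argued that this would ease the barrier, but that the charge separation would still cost a great deal in the absence of solvent.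

Which of the two carbon-oxygen bonds should move first? The forecaster concluded that C3-O9 should change first because the leaving end would gain the stabilisation from the amino group. It expected C7-O9 to develop subsequently as the oxygen settled onto the nitrogen-bearing carbon.

Where should the transition state lie, and what shape should the path have? The forecaster assumed that reactant and product would be of comparable stability, and that the transition state would sit midway between them. It expected a single continuous stage, with no hidden intermediate or shoulder.

Now to the path itself, and two conventions apply from here on. Barriers are counted from the minimum at the reactant end of the path; unless something else is named they are given in electronic energy, in the gas phase, at B3LYP-D3(BJ)/def2-SVP. Alongside that, the bond orders are of Wiberg's kind, in the IAO basis.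

What is there to look at near the start of the stretch in which the bonds change? O9 is the atom to watch, with one distance to C7 and one to C3: at 1% of the stretch of the path in which the bonds change the electronic energy at B3LYP-D3(BJ)/def2-SVP in the gas phase is 23.0 kcal/mol above the minimum at the reactant end of the path, with C7-O9 at 2.47 Å (bond order 0.04), C3-O9 at 1.58 Å (0.87).

How high is the saddle point between the two ends of the path? The calculation gives a 57.3 kcal/mol barrier in electronic energy above the minimum at the reactant end of the path at B3LYP-D3(BJ)/def2-SVP in the gas phase. Beside it stands a 56.2 kcal/mol barrier in electronic energy above the minimum at the reactant end of the path at ωB97M-V/def2-TZVP//B3LYP-D3(BJ)/def2-SVP in the gas phase. The blind forecast of 40.0 kcal/mol for the barrier in electronic energy above the minimum at the reactant end of the path at B3LYP-D3(BJ)/def2-SVP in the gas phase came out 17.3 kcal/mol too low.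

Where on the path does this saddle point sit? Here the transition state lies at 41% of the stretch of the path in which the bonds change. The blind forecast that the transition state would be central holds: judged by how far the bond changes have come, the transition state is central.

Do the two carbon-oxygen bonds change together, or one after the other? Each has its own midpoint to compare. C3-O9 reaches half of its change at 32% of the stretch of the path in which the bonds change, and C7-O9 reaches half of its change at 60% of that stretch. Looking at the saddle point itself, at the transition state, C7-O9 is less advanced than C3-O9. The blind forecast that C3-O9 would change before C7-O9 along the path holds: along the path C3-O9 changes before C7-O9.

What of the shape of the path as a whole? On that question, the forecast that the path would run in one stage holds: along the path the bonds change in one stage.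

The same two distances around O9 are worth reading once more, close to the far edge of the stretch: at 99% of the stretch of the path in which the bonds change the electronic energy at B3LYP-D3(BJ)/def2-SVP in the gas phase is 10.5 kcal/mol above the minimum at the reactant end of the path, with C7-O9 at 1.56 Å (bond order 0.84), C3-O9 at 2.60 Å (0.02). The point at 99% of that stretch is not the path's end: its energy stands 12.3 kcal/mol above the minimum at the product end of the path. The step as a whole has a -1.8 kcal/mol reaction energy in electronic energy between the minima at the two ends of the path at B3LYP-D3(BJ)/def2-SVP in the gas phase.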